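`C[N:6](C)[C:4][CH2:5]Oc1ccccc1`

H5-C4 is the bond to be made and H5-C5 the bond to be broken in `C[N:6](C)[C:4][CH2:5]Oc1ccccc1>>C[N:6](C)/[CH:4]=[CH:5]/Oc1ccccc1`. As drawn, from left to right, this step is a 1,2-shift of hydrogen in a singlet carbene. The reactant `C[N:6](C)[C:4][CH2:5]Oc1ccccc1` is the carbene, and its carbene carbon is C4, which has two bonded partners, N6 and C5, and no hydrogen. N6 is the nitrogen of a dimethylamino group. C5 is a methylene carbon: besides C4 it bears two hydrogens, H5 among them, and the oxygen of a phenoxy group, whose phenyl ring carries no further substituent. The product `C[N:6](C)/[CH:4]=[CH:5]/Oc1ccccc1` is an alkene with the dimethylamino group on one carbon and the phenoxy group on the other. In it C4 has three partners, the former H5, N6 and C5. C5-C4 rises to a double bond. C5 has lost H5 and bears one hydrogen beside the phenoxy oxygen. As drawn, the dimethylamino group and the phenoxy group stand trans across C5-C4. The atoms are the same on both sides, and the product is an isomer of the reactant. The geometries come from B3LYP-D3(BJ)/def2-SVP and stay the same at both levels; each reaction energy is taken between the reactant and the product, each at its lowest located minimum; the comparison is of electronic energies in the gas phase. This step's reaction energy reads -31.3 kcal/mol at B3LYP-D3(BJ)/def2-SVP and -28.2 kcal/mol at ωB97M-V/def2-TZVP: a shift of +3.1 kcal/mol. Among the 117 steps counted for this class, the shift has a median of +3.7 kcal/mol, eight of ten from +2.6 kcal/mol to +5.4 kcal/mol; this step, one of those counted, lies inside that span. As to a further step of the class, its reaction energy at B3LYP-D3(BJ)/def2-SVP plus 3.7 kcal/mol stands for the one at ωB97M-V/def2-TZVP, with a margin of 1.7 kcal/mol, that span's farthest reach from its median; that margin is on the change of level alone. For this step the rule yields -31.3 kcal/mol plus 3.7 kcal/mol, that is -27.6 kcal/mol; the value computed at ωB97M-V/def2-TZVP is -28.2 kcal/mol, 0.6 kcal/mol away, inside the margin.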